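`Clc1ccc(/[CH:7]=[S+:1]/[O-:5])cc1.c1coc([C:4]#[CH:6])c1`

Student: what happens to the barrier of this addition when the group on C7 is switched from 4-chlorophenyl to isopropyl?

Tutor: Begin with the drawing of the 4-chlorophenyl member, `Clc1ccc(/[CH:7]=[S+:1]/[O-:5])cc1.c1coc([C:4]#[CH:6])c1>>Clc1ccc([C@@H:7]2[S:1][O:5][C:4](c3ccco3)=[CH:6]2)cc1`. The aryl ring sits directly on C7, and C7 is joined to S1, which carries O5. In the alkyne, C6 is the terminal carbon and C4 carries the furan ring. Now the isopropyl member, `CC(C)/[CH:7]=[S+:1]/[O-:5].c1coc([C:4]#[CH:6])c1>>CC(C)[C@H:7]1[S:1][O:5][C:4](c2ccco2)=[CH:6]1`. The isopropyl group stands on C7, and the rest of the drawing is unchanged. The varied group therefore sits on an atom that gains a bond: C7-C6 forms, O5-C4 forms as well, C7-S1 drops to a single bond, and C4-C6 drops from a triple to a double bond. The product is a five-membered ring.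

What would one predict from these drawings? The forecaster reasoned that the aryl ring conjugates with the carbon-sulfur double bond in the reactant. It expected part of that stabilization to be given up at the transition state. The ring would also have to twist as the alkyne approached. The isopropyl dipole would have no such conjugation to lose and should start closer to the transition state. The forecaster judged that branching at C7 should not overturn this advantage. The forecaster concluded that the isopropyl member would have the lower barrier, and it also guessed the size of the gap.

What follows is electronic energy at ωB97M-V/def2-TZVP on geometries from B3LYP-D3(BJ)/def2-SVP in the gas phase wherever nothing else is named, with each barrier counted from the separated molecules. The blind forecast that the isopropyl member would have the lower barrier does not hold: the barrier in electronic energy above the separated molecules at ωB97M-V/def2-TZVP//B3LYP-D3(BJ)/def2-SVP in the gas phase for the isopropyl member, 20.9 kcal/mol, is higher than that for the 4-chlorophenyl member, 19.3 kcal/mol. On the size of the gap, the blind forecast of 2.0 kcal/mol for the gap by which the isopropyl member would lie below the other, both barriers taken in electronic energy above the separated molecules at ωB97M-V/def2-TZVP//B3LYP-D3(BJ)/def2-SVP in the gas phase, came out 3.6 kcal/mol too large. The barrier in electronic energy above the separated molecules at ωB97M-V/def2-TZVP//B3LYP-D3(BJ)/def2-SVP in the gas phase of the 4-chlorophenyl member lies 1.6 kcal/mol below that of the isopropyl member.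

Now look inside each transition state. By bond order is meant the Wiberg bond order in the IAO basis, by charge the IAO charge, at B3LYP-D3(BJ)/def2-SVP. Start at C7, where the group was changed, with the new bond C7-C6 and its partner O5-C4. At the transition state of the 4-chlorophenyl member, C7-C6 is further along than O5-C4. Turning to the isopropyl member, at the transition state of the isopropyl member, O5-C4 is less advanced than C7-C6.

How evenly do the two new bonds grow? The 4-chlorophenyl member shows a synchronicity of 0.53 at the transition state of the 4-chlorophenyl member. The isopropyl member shows a synchronicity of 0.48 at the transition state of the isopropyl member.

What about overall progress and the reacting atoms? The two members are about the same in the mean share of their change in bond order that the two forming bonds have made, the charge on C7, the charge on O5, the charge on C6 and the charge on C4, all at the transition state. As for the position along the path, the transition state is early in both members.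

And where does the step end? The reaction energy in electronic energy between the separate, relaxed molecules of the two sides at ωB97M-V/def2-TZVP//B3LYP-D3(BJ)/def2-SVP in the gas phase for the isopropyl member, -55.5 kcal/mol, and that for the 4-chlorophenyl member, -54.5 kcal/mol, are about the same.

One further pair of barriers closes the answer: the barrier in electronic energy above the separated molecules at B3LYP-D3(BJ)/def2-SVP in the gas phase for the isopropyl member, 9.4 kcal/mol, and that for the 4-chlorophenyl member, 9.5 kcal/mol, are about the same.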